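Groups first. In the azomethine ylide `C=C/[CH:6]=[N+:1](/C)[CH2-:5]`, C6 carries a vinyl group and one hydrogen, N1 carries a methyl group and the formal positive charge, and C5 is a plain methylene end with the formal negative charge. C6 and N1 are joined by a double bond, N1 and C5 by a single one, and these three atoms make the chain that reacts. In the alkyne `C[C:7]#[C:8]C(F)(F)F`, the triple bond runs between C7, which carries a methyl group, and C8, which carries a trifluoromethyl group. As drawn, the methylene end C5 bonds to the methyl-bearing C7, giving the new bond C5-C7, and the vinyl-bearing C6 bonds to the trifluoromethyl-bearing C8, giving the new bond C6-C8, in the same step. C6-N1 drops to a single bond, and C8-C7 drops to a double bond. The product `C=C[C@H:6]1[N:1](C)[CH2:5][C:7](C)=[C:8]1C(F)(F)F` has a new ring of five atoms, running N1, C5, C7, C8, C6, in which N1 is a neutral amine nitrogen and C6 is a stereocentre.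

We have computed 33 reactions of this reaction's class ourselves and counted them into a card (the numbers of one class's reactions, counted together); as drawn, each of them is a 1,3-dipolar cycloaddition of an azomethine ylide to an alkyne; all of them pair an azomethine ylide with ethyne or a disubstituted alkyne; where a reaction has more than one path, the card counts the one that takes the dipole in the form with the group on its substituted carbon end trans to its N-methyl group. Energies are electronic energies at ωB97M-V/def2-TZVP//B3LYP-D3(BJ)/def2-SVP in the gas phase; a barrier counts from the separated molecules. The card's barriers: median 1.2 kcal/mol; eight in ten from -4.0 kcal/mol to 3.3 kcal/mol. As an estimate for a member left out, the median of the others has a mean absolute error of 2.0 kcal/mol; for 58% of the members it lies within two kcal/mol. The estimate for this reaction is 1.2 kcal/mol: the median of the members beside it. This reaction's calculated barrier is -1.5 kcal/mol. Counted from the separated molecules this barrier is negative: the two first bind to a complex, and the saddle point still lies below where they started. This barrier lies inside the span in which eight of ten of the card's barriers lie. Estimate and calculation lie 2.7 kcal/mol apart, the estimate too high; on the mean the card errs by 2.0 kcal/mol, so this miss is the larger. The two forming bonds go by length on the card: the shorter of each reaction with the shorter ones, the longer with the longer; at the saddle point, in eight of ten of the card's reactions the shorter forming bond (C5-C7 here) measures between 2.28 Å and 2.46 Å; the card's estimate is 2.37 Å, the calculated length 2.45 Å; in eight of ten of the card's reactions the longer forming bond (C6-C8 here) measures between 2.49 Å and 2.73 Å; the card's estimate is 2.56 Å, the calculated length 2.60 Å.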